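How far along its path does the saddle point of this step lie, and where does that place it among the rest of its class?

Start at the reactant end of the path, before any bond has started to change. The whole step, with its reacting atoms labelled, is `CO[C:2](CCC/[CH:1]=[CH:7]/[CH:4]=[CH2:9])=[CH2:6]>>CO[C@:2]12CCC[C@@H:1]1[CH:7]=[CH:4][CH2:9][CH2:6]2`. As drawn, from left to right, this step is an intramolecular Diels-Alder reaction.

Let us read the reactant from one end of its chain to the other. At one end stands a methylene group, C9, doubly bonded to C4. C4 is singly bonded to C7, and C7 is doubly bonded to C1, so four carbons in a row carry two conjugated double bonds. C4 and C7 each bear one hydrogen. C1 also bears one hydrogen, and it holds the start of a chain of three methylene groups. That chain runs to C2, at the other end of the molecule. C2 bears a methoxy group through its oxygen and no hydrogen, and it is doubly bonded to C6, a second methylene end. The reacting atoms are therefore six carbons of one molecule: C9, C4, C7 and C1 in the conjugated part, C2 and C6 in the other double bond, with the chain of three methylene groups tying C1 to C2.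

Now go to the product end and trace each labelled atom. Two new bonds appear there. C9-C6 forms between the two methylene ends, and C1-C2 forms between the two carbons that hold the chain. C4-C7 rises to a double bond. C9-C4 drops to a single bond, C7-C1 drops to a single bond, and C6-C2 drops to a single bond. No bond breaks anywhere in this step: those four bonds change their order and nothing more.

Count around the product and you find a six-membered ring fused to a five-membered ring, the two sharing one bond. C4 and C7 keep their hydrogens and now hold the one double bond of the molecule. C9 and C6 are both methylene groups of the ring. C2 keeps the methoxy group, and C1 keeps its hydrogen. C2 and C1 are the two carbons shared by both rings.

Counted from the minimum at the reactant end of the path, the energies are electronic, at B3LYP-D3(BJ)/def2-SVP in the gas phase; how far a bond has come is measured by the share made of its change in Wiberg bond order from end to end of the path. The barrier comes to 25.3 kcal/mol, the reaction energy to -27.3 kcal/mol. The saddle point has C9-C6 at 2.12 Å (bond order 0.47) and C1-C2 at 2.30 Å (bond order 0.31). At the saddle point the two forming bonds have come 39% of their way on the mean; its class, 166 steps computed alike, has a median of 35%, with eight of ten from 33% to 38%: this step lies at the upper edge of that span, within a point of its end. Cut in two at their median reaction energy, -36.3 kcal/mol, these steps part so: the more downhill half has its saddle points at a median of 34%, the other half at 37%: in this class the bonds have come less far at the saddle points of the more downhill steps; this step is of the less downhill half. The 87 classes computed alike, cut in three by their median reaction energies: in the most downhill third (-107.9 kcal/mol to -31.5 kcal/mol) the classes' saddle points lie at a median of 27%, in the middle third at 39%, in the third at the uphill end (-9.5 kcal/mol to +39.7 kcal/mol) at 51%; this step's class, at -36.3 kcal/mol, is of the first third; for related steps textbooks know this direction, the more downhill the earlier the saddle point, as the Hammond postulate. Eight of ten or more of the steps of this step's class keep within 3 points of its median; allow for as much on a next step of the class; less far the more downhill that next step is.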